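Two alkenes meet the same ring, `O=c1cccco1`, and the structures alone say where the difference lies. The reaction of the cyclopropyl member is drawn as `O=c1o[cH:4][cH:8][cH:3][cH:5]1.C1CC1[CH:1]=[CH2:7]>>O=C1O[C@@H:4]2[CH:8]=[CH:3][C@H:5]1[C@@H:1](C1CC1)[CH2:7]2`. Its alkene, `[CH2:7]=[CH:1]C1CC1`, bears a cyclopropyl group on C1, and C7 is a bare methylene end. The other alkene, `[CH2:7]=[CH:1]N(C)C(C)=O`, bears an acetyl(methyl)amino group on C1, attached through its nitrogen, and C7 is again a methylene end. On the ring, C4 is bonded to the ring oxygen and C5 to the carbonyl carbon of the lactone. Two bonds form, C5-C1 and C4-C7, and C3-C8 rises to a double bond in the bridged product, while C1-C7, C3-C5 and C4-C8 drop to single bonds. The group that changes stands on an atom that gains a bond, and next to the other alkene carbon that gains one.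

From these structures the forecaster reasoned that the lactone carbonyl would drain electron density from the ring. It expected the alkene to act as the nucleophile and the ring as the electrophile. The forecaster thought that the substituent on C1 would govern the rate through the density it would push into the alkene. The nitrogen should still donate substantially despite the pull of the acetyl carbonyl, and C7 should become markedly nucleophilic. The cyclopropyl group would be only a weak donor, and its alkene would stay close to an unactivated terminal olefin. The forecaster concluded that the acetyl(methyl)amino member would react with a clearly lower barrier.

For the energies, here the level is ωB97M-V/def2-TZVP//B3LYP-D3(BJ)/def2-SVP in the gas phase, energies are told in electronic energy and a barrier is measured from the separated molecules, save where something else is named. The blind forecast that the acetyl(methyl)amino member would have the lower barrier does not hold: the barrier in electronic energy above the separated molecules at ωB97M-V/def2-TZVP//B3LYP-D3(BJ)/def2-SVP in the gas phase for the acetyl(methyl)amino member, 22.0 kcal/mol, is higher than that for the cyclopropyl member, 20.4 kcal/mol. In the calculation, the barrier in electronic energy above the separated molecules at ωB97M-V/def2-TZVP//B3LYP-D3(BJ)/def2-SVP in the gas phase of the acetyl(methyl)amino member lies 1.6 kcal/mol above that of the cyclopropyl member. On the width of the gap, the blind forecast of 5.0 kcal/mol for the gap by which the acetyl(methyl)amino member would lie below the other, both barriers taken in electronic energy above the separated molecules at ωB97M-V/def2-TZVP//B3LYP-D3(BJ)/def2-SVP in the gas phase, came out 6.6 kcal/mol too large.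

Attention moves to the transition states. There, by bond order is meant the Wiberg bond order in the IAO basis, by charge the IAO charge, at B3LYP-D3(BJ)/def2-SVP. The group stands on C1, and the inquiry opens at the bond that C1 gains. C5-C1 at the transition state of the cyclopropyl member, 2.36 Å, is shorter than that bond at the transition state of the acetyl(methyl)amino member, 2.71 Å. The other new bond closes at the methylene end. C4-C7 at the transition state of the cyclopropyl member, 2.08 Å, is longer than that bond at the transition state of the acetyl(methyl)amino member, 1.89 Å. Each member can then be read on its own. C4-C7 at the transition state of the cyclopropyl member, 2.08 Å, is shorter than C5-C1, 2.36 Å. At the transition state of the acetyl(methyl)amino member, C5-C1 is less advanced than C4-C7. The transition state is early in both members.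

The charges at the four reacting carbons come next, beginning with the atom that bears the group. The charge on C1 at the transition state of the acetyl(methyl)amino member, 0.00 e, is more positive than that at the transition state of the cyclopropyl member, -0.10 e. At its neighbour C7, the charge on C7 at the transition state of the cyclopropyl member, -0.29 e, is more positive than that at the transition state of the acetyl(methyl)amino member, -0.32 e. The ring termini remain. The charge on C5 at the transition state of the acetyl(methyl)amino member, -0.26 e, is more negative than that at the transition state of the cyclopropyl member, -0.20 e, while the charge on C4 at the transition state of the cyclopropyl member, 0.10 e, and that at the transition state of the acetyl(methyl)amino member, 0.12 e, are about the same.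

The step closes at the bicyclic lactone in each member. The reaction energy in electronic energy between the separate, relaxed molecules of the two sides at ωB97M-V/def2-TZVP//B3LYP-D3(BJ)/def2-SVP in the gas phase for the acetyl(methyl)amino member, -23.6 kcal/mol, is higher than that for the cyclopropyl member, -30.7 kcal/mol. A second pair of barriers remains to be set beside the first. The barrier in electronic energy above the separated molecules at B3LYP-D3(BJ)/def2-SVP in the gas phase for the cyclopropyl member, 16.4 kcal/mol, and that for the acetyl(methyl)amino member, 16.2 kcal/mol, are about the same.

Does the C5-C1 distance go along with the barrier in this pair? In this pair the lower barrier in electronic energy above the separated molecules at ωB97M-V/def2-TZVP//B3LYP-D3(BJ)/def2-SVP in the gas phase goes with the shorter C5-C1 distance at the transition state.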